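A: On seeing `C=[C:4]([N:5](O)[C:1](C)(C)[CH3:2])[CH2:3]C`, the forecaster pictured one cyclic shift of six electrons around a ring of six atoms. The forecaster reasoned that cutting a saturated carbon-carbon bond and pulling a hydrogen from a plain methyl group should cost a great deal.

B: What was thought to soften that cost?

A: Two things. The forecaster argued that the bond from the tertiary carbon to nitrogen would stretch readily, since the tert-butyl group and the hydroxyl on nitrogen should weaken it. It reasoned also that the nitrogen lone pair would push into the new pi bond and should help the ethyl carbon to leave. From this the forecaster inferred its height for the barrier.

B: And the geometry?

A: The forecaster expected the carbon-nitrogen bond to be substantially elongated at the saddle point. The hydrogen should sit roughly between its two carbons. With breaking and forming in balance, the forecaster judged that the transition state would be central.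

B: Let me read the structures for myself. The whole change is `C=[C:4]([N:5](O)[C:1](C)(C)[CH3:2])[CH2:3]C>>C[C:1](C)=[CH2:2].C[CH3:3].C=[C:4]=[N:5]O`. C2-H2, C1-N5 and C3-C4 break, and C3-H2 forms. The ring of six atoms is H2, C2, C1, N5, C4 and C3. The products are `C=C(C)C`, `CC` and `C=C=NO`. What are the distances at the saddle point?

A: The calculation gives C3-H2 at 1.56 Å and C2-H2 at 1.30 Å and C1-N5 at 2.43 Å and C3-C4 at 2.18 Å at the transition state. For the hydrogen and its two carbons, C2-H2 at the transition state, 1.30 Å, is shorter than C3-H2, 1.56 Å.

B: Before any bond order, what kind are they?

A: Here the bond orders are of Wiberg's kind, in the IAO basis and the charges are IAO charges, at B3LYP-D3(BJ)/def2-SVP on the data set's geometries. The calculation gives a C1-N5 bond order of 0.20 at the transition state and a C3-C4 bond order of 0.36. Around the hydrogen it gives a C2-H2 bond order of 0.54 and a C3-H2 bond order of 0.33.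

B: How large is each bond's share of its change?

A: For the two bonds between heavy atoms: C1-N5 has made 80% of its change in bond order, and C3-C4 has made 63% of its change in bond order. For the two bonds to hydrogen: C2-H2 has made 44% of its change in bond order, and C3-H2 has made 34% of its change in bond order. Across the two groups, at the transition state, C2-H2 is less advanced than C1-N5, and at the transition state, C3-C4 is further along than C3-H2.

B: And the average?

A: By the calculation, the four forming and breaking bonds have made 55% of their change in bond order on average at the transition state.

B: Do the bonds that take on double-bond character show it?

A: The calculation gives a C1-C2 bond order of 1.36 and an N5-C4 bond order of 1.62.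

B: Now the energies. By what convention?

A: In what comes next, energies are given in electronic energy at B3LYP-D3/TZVP in the gas phase, unless something else is named, and a barrier is counted from the reactant as the data set optimised it on its own. Bond orders and charges are ours, at B3LYP-D3(BJ)/def2-SVP on the geometries of the RGD1 data set; the energies are that set's own, at B3LYP-D3/TZVP; the set assigned the saddle point to this reaction with a trained classifier, and it reports no path followed from it at a DFT level.

B: How high is the barrier?

A: The calculation gives a 101.8 kcal/mol barrier in electronic energy at B3LYP-D3/TZVP in the gas phase (above the reactant as the data set optimised it on its own).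

B: And the two sides against each other?

A: The calculation gives a reaction energy of 35.4 kcal/mol in electronic energy at B3LYP-D3/TZVP in the gas phase (between the molecules of the two sides, each as the data set optimised it on its own). For the back reaction it gives a reverse barrier in electronic energy at B3LYP-D3/TZVP in the gas phase (above the separate products, each as the data set optimised it on its own) that comes to 66.5 kcal/mol.

B: Then the verdicts, item by item. The barrier?

A: On the barrier: the blind forecast of 58.0 kcal/mol for the barrier in electronic energy at B3LYP-D3/TZVP in the gas phase (above the reactant as the data set optimised it on its own) was 43.8 kcal/mol too low.

B: The carbon-nitrogen bond?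

A: On C1-N5: the blind forecast of 2.10 Å for C1-N5 at the transition state was 0.33 Å too short.

B: The hydrogen?

A: On C2-H2: the forecast of 1.40 Å for C2-H2 was 0.10 Å too long, which counts as a hit.

B: And the look of the saddle point?

A: On its position: the blind forecast that the transition state would be central holds: the saddle point is central.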